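All the forecaster could see was the drawing of the reaction and the list of bonds that change, along with the level and the medium to be used. It could see no energy, no length and no charge from the calculation.

The reaction as drawn is `Fc1cc(F)cc([C:7]([CH:9]=[C:10]=[O:6])=[O:5])c1.FC(F)(F)[CH:1]=[O:8]>>Fc1cc(F)cc([C:7]2=[CH:9][C:10](=[O:6])[O:8][C@H:1](C(F)(F)F)[O:5]2)c1`.

As drawn, from left to right, this step is a [4+2] cycloaddition of an alpha-oxoketene with a carbonyl compound to a 1,3-dioxin-4-one.

Partner A is `[O:6]=[C:10]=[CH:9][C:7](=[O:5])c1cc(F)cc(F)c1`, which bears O5, O6, C7, C9 and C10, and partner B is `[O:8]=[CH:1]C(F)(F)F`, which bears C1 and O8.

Reading the drawing, O5 ends up joined to C1 and O8 ends up joined to C10, so a ring closes. Both new links run between carbon and oxygen. The product as drawn carries a six-membered ring. C1-O8 drops to a single bond, O5-C7 drops to a single bond, C9-C10 drops to a single bond, and C7-C9 rises to a double bond. The aryl ring with its two fluorines stays on C7, and the trifluoromethyl group stays on C1.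

From there the forecaster pictured partner A as a four-atom unit running from O5 through C7 and C9 to C10, with the C1-O8 bond of partner B as the two-atom unit. The forecaster reasoned that the trifluoromethyl group would make C1 very electrophilic and would drain electron density from O8. It reasoned that O5 should be encouraged to attack C1, and that O8 should be a poorer attacker of C10. The forecaster judged C10 to be the most electrophilic site of partner A, and it thought the difluorophenyl group would pull further density out of the four-atom unit. The forecaster expected C10-O8 to be the more advanced bond at the transition state, and it expected O5-C1 to be still long. The forecaster reasoned that a very reactive ketene and a strongly activated aldehyde should keep the barrier from the complex down. It expected an early transition state, with both forming bonds still far from their final lengths.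

Now to the calculation. The optimised transition state carries a single imaginary frequency of 149i cm-1. Across that saddle point, of the stretching of the two forming bonds in the imaginary mode, C10-O8 makes up 67%.

The link from the carbonyl oxygen to the aldehyde carbon is the place to begin, and the optimised structure has O5-C1 measuring 2.08 Å at the transition state. The forecast of 2.15 Å for O5-C1 came out 0.07 Å too long, which counts as a hit.

At the other new link stands C10-O8 measuring 2.17 Å. The forecast of 1.85 Å for C10-O8 came out 0.32 Å too short.

The finished ring has O5-C1 measuring 1.41 Å at the product end of the path and C10-O8 measuring 1.39 Å.

How far have the bonds come by the saddle point? For that question, the bond orders are of Wiberg's kind, in the IAO basis and the charges are IAO charges, at B3LYP-D3(BJ)/def2-SVP. The two new links show O5-C1 with a bond order of 0.22 at the transition state and C10-O8 with a bond order of 0.16. The framework of partner A shows C7-C9 with a bond order of 1.19, O5-C7 with a bond order of 1.59 and C9-C10 with a bond order of 1.47. Partner B shows C1-O8 with a bond order of 1.72. Put as progress, O5-C1 stands at 20% of its change in bond order, and C10-O8 stands at 16% of its change in bond order. On average the two forming bonds stand at 18% of their change in bond order. The blind forecast that the transition state would be early holds: the transition state is early.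

The calculation assigns a synchronicity of 0.88 at the transition state, and O5-C1 and C10-O8 are about equally far along at the transition state. The blind forecast that C10-O8 would be the more advanced bond does not hold.

On the frontier orbitals of the two partners, the gap from the HOMO of partner A to the LUMO of partner B at B3LYP-D3(BJ)/def2-SVP, 5.1 eV, is smaller than the gap from the HOMO of partner B to the LUMO of partner A at B3LYP-D3(BJ)/def2-SVP, 6.0 eV.

Now the energies: what follows is free energy (harmonic, 1 M) at ωB97M-V/def2-TZVP on geometries from B3LYP-D3(BJ)/def2-SVP in the gas phase wherever nothing else is named, with each barrier counted from the complex of the two partners. Getting the two partners into position has a price, and the calculation splits it between them: the electronic distortion energy of partner A at B3LYP-D3(BJ)/def2-SVP in the gas phase, 9.9 kcal/mol, is larger than that of partner B, 3.1 kcal/mol. Against this cost stands an electronic interaction energy of -16.1 kcal/mol between the two distorted partners at the transition state at B3LYP-D3(BJ)/def2-SVP in the gas phase. The whole step comes with a reaction energy of -19.3 kcal/mol in free energy (harmonic, 1 M) between the minima at the two ends of the path at ωB97M-V/def2-TZVP//B3LYP-D3(BJ)/def2-SVP in the gas phase. The height of the pass itself comes to a barrier of 12.0 kcal/mol in free energy (harmonic, 1 M) above the complex of the two partners at ωB97M-V/def2-TZVP//B3LYP-D3(BJ)/def2-SVP in the gas phase. The blind forecast of 13.0 kcal/mol for the barrier in free energy (harmonic, 1 M) above the complex of the two partners at ωB97M-V/def2-TZVP//B3LYP-D3(BJ)/def2-SVP in the gas phase came out 1.0 kcal/mol too high, which counts as a hit.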